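`c1ccc([C:5]#[N+:8][CH2-:4])cc1.c1coc(C[C:9]#[CH:1])n1`

Two bonds to make, C5-C9 and C4-C1, and none drawn as broken: `c1ccc([C:5]#[N+:8][CH2-:4])cc1.c1coc(C[C:9]#[CH:1])n1>>c1ccc([C:5]2=[N:8][CH2:4][CH:1]=[C:9]2Cc2ncco2)cc1`.

On the left sits the ylide. A phenyl ring hangs on C5, C5 is triple-bonded to N8, N8 carries the formal plus charge and is bonded to C4, and C4 is a methylene end with the formal minus charge. The other partner is a terminal alkyne with C9-C1 as its triple bond. C1 carries the hydrogen, and C9 carries a methylene link to an oxazole ring, attached at the ring carbon between oxygen and nitrogen.

On the right, C5 is bonded to C9 and C4 is bonded to C1. So the phenyl-bearing carbon sits on the substituted alkyne carbon, and the methylene end sits on the terminal one. The ring runs C5, N8, C4, C1, C9, with C5-N8 and C9-C1 both drawn double. The product holds a five-membered ring with one nitrogen in it, and the formal charges are gone. Note to self, to keep the labels straight: C4 has two hydrogens on both sides, C1 has one on both sides, and C5 and C9 have none.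

As drawn, from left to right, this step is a 1,3-dipolar cycloaddition of a nitrile ylide to an alkyne.

Conventions for these notes: what follows is electronic energy at B3LYP-D3(BJ)/def2-SVP in the gas phase, with each barrier counted from the complex of the two partners, wherever nothing else is named. Also, by bond order is meant the Wiberg bond order in the IAO basis, by charge the IAO charge.

Where does the transition state lie? The transition state is reached at 28% of the stretch of the path in which the bonds change. The atoms to watch there are C5 and C9, then C4 and C1. 28% into the stretch of the path in which the bonds change, the electronic energy at B3LYP-D3(BJ)/def2-SVP in the gas phase stands at 11.2 kcal/mol above the complex of the two partners; C5-C9 is 2.50 Å long (bond order 0.19), C4-C1 is 2.42 Å long (0.22).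

How high is the barrier? The calculation gives a barrier of 11.2 kcal/mol above the complex of the two partners, in electronic energy at B3LYP-D3(BJ)/def2-SVP in the gas phase. Beside it stands a barrier of 12.5 kcal/mol above the complex of the two partners, in electronic energy at ωB97M-V/def2-TZVP//B3LYP-D3(BJ)/def2-SVP in the gas phase.

How far have the two forming bonds changed at the transition state? At the transition state the two forming bonds stand, on average, at 20% of their change in bond order; under 40% counts as early and over 60% as late, so it is early; the per cent of the stretch measures something else, the place on the way.

Along the path the bonds change in one stage.

Then on along the path, to C5-C9 and C4-C1 again, the two bonds of the new ring. 98% into the stretch of the path in which the bonds change, the electronic energy at B3LYP-D3(BJ)/def2-SVP in the gas phase stands at 65.9 kcal/mol below the complex of the two partners; C5-C9 is 1.70 Å long (bond order 0.96), C4-C1 is 1.53 Å long (1.01).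

The path goes on beyond the point at 98% of that stretch: the energy there is still 19.3 kcal/mol above the minimum at the product end of the path. The step has a reaction energy that comes to -85.2 kcal/mol between the minima at the two ends of the path, in electronic energy at B3LYP-D3(BJ)/def2-SVP in the gas phase.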